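What could the forecaster see, and what not? It saw the two structures, the bonds that change, the level and the medium, and it saw no number of the calculation. The step as drawn is `N[C:1]1=NC(C(=O)[NH2:7])C[CH2:3]1>>N[C:1]1=NC(C[CH3:3])C(=O)[NH:7]1`.

What can be read off the drawing? On the left stands a five-membered ring made of C1, a ring nitrogen, the carbon that carries the carboxamide group, a methylene carbon and C3. C1 bears an amino group and a double bond to the ring nitrogen. N7 is the amide nitrogen, and H7 is one of its two hydrogens. On the right stands another five-membered ring, closed through N7 and the carbonyl carbon, and C3 is now the end of an ethyl group. C3-C1 breaks and N7-H7 breaks, while C1-N7 forms and C3-H7 forms. The reacting atoms form a ring of four atoms at the transition state.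

The forecaster judged the cleavage of C3-C1 to be the hard part of the step. It reasoned that the electron pair of that bond would have to end up on C3, an alkyl carbon with no stabilising group. It expected H7 to quench that carbanion character in the same motion. The forecaster argued that a four-centre arrangement of this kind would be poorly aligned. It thought the amide nitrogen would be a weak nucleophile. It expected the barrier to come mainly from the carbon-carbon cleavage. The forecaster expected a late transition state because C3 would need far advanced carbanion character before the proton could settle on it. The forecaster pictured C3-C1 as already long at that point and N7-H7 as stretched.

What has to be known first is the energy, and that needs its terms: energies are given in electronic energy at B3LYP-D3(BJ)/def2-SVP in the gas phase, unless something else is named, and a barrier is counted from the minimum at the reactant end of the path. The two ends of the path are separated by a reaction energy of 0.1 kcal/mol in electronic energy between the minima at the two ends of the path at B3LYP-D3(BJ)/def2-SVP in the gas phase. How high is the pass between them? The calculation gives a barrier in electronic energy above the minimum at the reactant end of the path at B3LYP-D3(BJ)/def2-SVP in the gas phase that comes to 97.5 kcal/mol. The blind forecast of 62.0 kcal/mol for the barrier in electronic energy above the minimum at the reactant end of the path at B3LYP-D3(BJ)/def2-SVP in the gas phase was 35.5 kcal/mol too low.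

Next comes the geometry, starting with the bond to hydrogen. The optimised structures have an N7-H7 distance of 1.01 Å at the reactant end of the path and an N7-H7 distance of 1.45 Å at the transition state. The forecast of 1.35 Å for N7-H7 was 0.10 Å too short, which counts as a hit.

And the ring bond that breaks? The path shows a C3-C1 distance of 1.52 Å at the reactant end of the path and a C3-C1 distance of 2.32 Å at the transition state. The forecast of 2.15 Å for C3-C1 was 0.17 Å too short.

What of the forming side? The transition state has a C3-H7 distance of 1.32 Å and a C1-N7 distance of 2.58 Å. These two end with a C3-H7 distance of 1.10 Å at the product end of the path and a C1-N7 distance of 1.40 Å.

Distances leave open what each bond still holds, and two terms need defining: charges are IAO charges and bond orders are Wiberg bond orders in the IAO basis. On the forming side the structure shows a C3-H7 bond order of 0.51 at the transition state and a C1-N7 bond order of 0.06. On the breaking side it shows an N7-H7 bond order of 0.35 and a C3-C1 bond order of 0.21.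

Is there a resting point on the way? The path runs in two stages through a single transition state, with no minimum between them. Which bonds set the sequence? Along the path C1-N7 lags behind C3-C1.

How far has each bond come at the top of the pass? C3-C1 stands at 79% of its change in bond order at the transition state, and N7-H7 stands at 60% of its change in bond order. On the forming side, C3-H7 stands at 53% of its change in bond order, and C1-N7 stands at 5% of its change in bond order. On average the four forming and breaking bonds stand at 49% of their change in bond order. The blind forecast that the transition state would be late does not hold: the transition state is central.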